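The forecaster saw the two drawn reactants, the two drawn products, the list of bonds that change and the setting of the calculation; it saw no length, no bond order and no energy. The reactants are the amide `N[CH:8]=[O:4]` and the alcohol `C=[CH:5][CH:7](C)[OH:3]`, and the products are the aldehyde `C[CH:7]=[O:3]` and the amino alcohol `C=[CH:5][CH:8](N)[OH:4]`. In the alcohol, C7 carries a methyl group, the hydroxyl oxygen O3 with its hydrogen H3, and the vinyl carbon C5. In the amide, C8 carries the amino group and is doubly bonded to O4. Comparing the two sides as drawn, C8-C5 forms and O4-H3 forms, while C5-C7 breaks and H3-O3 breaks. The bond C7-O3 rises to a double bond, and C8-O4 drops to a single bond. The reacting atoms H3, O3, C7, C5, C8 and O4 close a ring of six atoms at the transition state.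

The forecaster reasoned that the step is a group transfer in this ring, of the kind in which an alcohol hands a hydride to a carbonyl group, only with a vinyl carbon as the migrating group. It argued that moving a carbon between two carbons should be harder than moving a hydride, because the migrating carbon would have to be partly bonded to both neighbours at a geometry where its orbital would overlap poorly with each. The forecaster thought that the amino group on the carbonyl carbon would make that carbon a weak acceptor. From these two reasons the forecaster concluded that the barrier should be high. For the geometry, the forecaster expected the breaking carbon-carbon bond to be long at the transition state. The hydrogen was expected to lie roughly in the middle between the two oxygens, and the new bond from oxygen to hydrogen was guessed on that footing. The forecaster judged that the carbon transfer would be about as much done as undone, and it concluded that the transition state would be central.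

The RGD1 data set gives the saddle point and the energies: electronic energies at B3LYP-D3/TZVP in the gas phase, each side as the set optimised it, each molecule on its own. Ours, on the set's geometries, are the bond orders (Wiberg, IAO basis) and the IAO charges, at B3LYP-D3(BJ)/def2-SVP. The set assigned the saddle point to this reaction with a trained classifier, and it reports no path followed from it at a DFT level.

The geometry of the ring comes first, beginning with the hydrogen between its two oxygens. The optimised saddle point has an H3-O3 distance of 1.23 Å at the transition state and an O4-H3 distance of 1.17 Å. On the new bond to hydrogen, the forecast of 1.20 Å for O4-H3 is 0.03 Å longer than the calculated value and counts as a hit. The migrating carbon C5 sits between C7 and C8, and the calculation places a C8-C5 distance of 1.87 Å beside a C5-C7 distance of 1.88 Å. The forecast of 2.10 Å for C5-C7 is 0.22 Å longer than the calculated value.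

The bond orders describe the same picture in another measure. For the two forming bonds, the bond order of C8-C5 at the transition state, 0.57, is larger than that of O4-H3, 0.47. For the two breaking bonds, the bond order of H3-O3 at the transition state, 0.40, is smaller than that of C5-C7, 0.55. The two carbon-oxygen bonds of the ring appear with a bond order of 1.31 for C7-O3 at the transition state and a bond order of 1.23 for C8-O4. Each bond order can be set against its values on the reactant and product sides, which gives a share of change. On the forming side, C8-C5 stands at 58% of its change in bond order at the transition state, and O4-H3 stands at 54% of its change in bond order. On the breaking side, C5-C7 stands at 45% of its change in bond order, and H3-O3 stands at 53% of its change in bond order. By the calculation's own criterion, at the transition state, C8-C5 and O4-H3 are about equally far along. Over the whole ring, on average the four forming and breaking bonds stand at 53% of their change in bond order at the transition state. Regarding the position of the saddle point between the two sides, the blind forecast that the transition state would be central holds: the saddle point is central.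

The energies remain. The balance between the two sides is a 15.2 kcal/mol reaction energy. For the back reaction the data set has a 43.4 kcal/mol reverse barrier above the separate products. In the forward direction the calculation gives a barrier of 58.6 kcal/mol above the separate reactants. Against this number, the blind forecast of 40.0 kcal/mol for the barrier lies 18.6 kcal/mol under the calculated value.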